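Begin with what sits on the reacting atoms in `c12c(c(c([nH]1)-c1c3c(cccc3)n(C)[c:9]1[O-:1])N=O)cccc2.[CH3:4][Br:8]>>n1(C)[c:9]([O:1][CH3:4])c(-c2[nH]c3ccccc3c2N=O)c2c1cccc2.[Br-:8]`. O1 carries the negative charge and is bonded to C9. C9 is a ring carbon bonded to the ring nitrogen, which bears a methyl group, and to a second ring carbon, which bears the indole unit with its nitroso group. On the other partner, C4 is a methyl carbon with Br8 on it. The step is an SN2 attack on an alkyl halide by an aryloxide. Between the two sides, O1-C4 forms and C4-Br8 breaks. In the product O1 carries the methyl group and Br8 is a bromide ion.

Reading that, a chemist has two plain questions. How high is the barrier for this step? And which barrier is meant, when one saddle point can be quoted as several numbers?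

To fix terms, numbers mean gas-phase electronic energy, measured from the isolated molecules, unless noted. OrbMol v2 (a neural network potential) yielded energies and structures. On that footing the saddle point stands at a barrier of 17.2 kcal/mol in electronic energy above the separated molecules. The barrier is that of one initial conformer.

That number is the bare electronic one. What does it become as a free energy? The treatment of low modes after Grimme gives each vibration an entropy between that of a harmonic oscillator and that of a free rotor, the softer the vibration, the closer to the rotor, while zero-point energy and enthalpy stay harmonic. The barrier measured from the isolated molecules goes up by 12.2 kcal/mol once free energy (low modes treated after Grimme, at 298 K and 1 atm) is used instead of electronic energy. The saddle point then stands at a barrier of 29.4 kcal/mol in free energy above the isolated molecules.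

There remains the question of where the count begins. The substrate and the bromomethane can be taken as two separate molecules, or as a pair held together in one minimum on the reactant side. Counting from the complex of both partners instead of the isolated molecules adds 10.0 kcal/mol to the electronic barrier. Read that way, the electronic climb comes out as a barrier of 27.2 kcal/mol in electronic energy above the complex of the two partners. For the free energy, the same reckoning gives a barrier of 28.1 kcal/mol in free energy above the complex of the two partners. The potential mimics ωB97M-V with def2-TZVPD.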